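`[RhH2+:1]<-1<-2(<-[P:2](c3ccccc3)(c3ccccc3)CCC[P:3]2(c2ccccc2)c2ccccc2)(<-[CH:6](=[CH2:4]1)C[C@]1(C(F)(F)F)OC(=O)Nc2ccc(cc12)Cl)<-[OH]C`

Next to Rh1 we read P2 and P3, each with its pair of phenyl rings, an alcohol oxygen, H1 with a second hydride, and the alkene C4-C6 held side-on. C6 carries a methylene leading to a ring carbon with a trifluoromethyl group, in a cyclic carbamate fused to a chlorinated benzene ring. We write the step out: `[RhH2+:1]<-1<-2(<-[P:2](c3ccccc3)(c3ccccc3)CCC[P:3]2(c2ccccc2)c2ccccc2)(<-[CH:6](=[CH2:4]1)C[C@]1(C(F)(F)F)OC(=O)Nc2ccc(cc12)Cl)<-[OH]C>>[RhH+:1]<-1(<-[P:2](c2ccccc2)(CCC[P:3]1(c1ccccc1)c1ccccc1)c1ccccc1)([C@H:6](C[C@]1(c2cc(Cl)ccc2NC(=O)O1)C(F)(F)F)[CH3:4])<-[OH]C`. What happens here is an insertion of an alkene into one rhodium-hydrogen bond of a cationic dihydride. In the starting complex Rh1 holds bis(diphenylphosphino)propane and methanol. At the start the alkene is already lined up with the bond from Rh1 to H1. The complex is a cation with one charge, treated without a counterion. The coordinates and energies stem from a neural network potential named OrbMol v2.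

The forecaster saw the structures, the kind of step and a remark on the starting form, and no number. The forecaster reasoned that an electron-poor cationic metal needed little reorganisation here, and that hydride transfer to a polarised alkene ought to be easy. The wide bite of the chelate and its crowding phenyl groups seemed to favour the slip of the alkene towards a single metal-carbon bond, relieving some strain. Against that, the metal stayed on the internal carbon with its bulky substituent, a secondary alkyl pushing against the phenyl groups, and the forecaster put the barrier a little above that of a simple terminal insertion, with slight help from the electron-withdrawing ring. The remaining hydride was taken to weaken whatever lay opposite it, while methanol stayed on the metal and offered some stabilisation. A new carbon-hydrogen bond and metal-alkyl bond, paid for with the metal-hydride bond and the alkene's hold, left an open site perhaps partly filled by an agostic contact, and the product looked moderately exothermic. The saddle was judged early to middling, with the hydrogen still bridging.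

Now we turn to the calculation. OrbMol v2 aims to copy ωB97M-V/def2-TZVPD; a small network taught at this level on similar steps corrected its electronic energies. Zero-point energy is missing from the electronic energies, while a hydrogen moves in this step. The scale is gas-phase electronic energy, from the starting minimum. We find a climb of 2.6 kcal/mol to the saddle point. The path started from a single starting conformer. Forms with the ligands rearranged were not computed. The forecast of 8.0 kcal/mol for the barrier proved 5.4 kcal/mol too high. The end lies 3.4 kcal/mol below the start, which leaves a barrier of 6.0 kcal/mol for the way back. For the end minus the start the guess was -10.0 kcal/mol, 6.6 kcal/mol too low. In one direction, forward or back, the barrier is near the error of the method.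

Next we follow the atoms along the path. C4-H1 forms while Rh1-H1 and Rh1-C4 turn into an agostic contact. At the top of the barrier Rh1-H1 stands at 1.61 Å; it is 1.57 Å in the starting form and 1.84 Å in the final form. The forecast of 1.69 Å for Rh1-H1 in the transition state came out 0.08 Å too long. Rh1-C4 runs from 2.29 Å in the starting form to 2.24 Å at the top of the barrier and to 2.32 Å in the final form. At the top of the barrier Rh1-C6 is 2.16 Å, in the final form 2.07 Å. C6-C4 goes from 1.37 Å through 1.42 Å at the top of the barrier to 1.49 Å. Rh1-P2 goes from 2.38 Å through 2.34 Å at the top of the barrier to 2.25 Å, and Rh1-P3 runs from 2.27 Å in the starting form to 2.31 Å at the top of the barrier and to 2.36 Å in the final form. The angle Rh1-H1-C4 passes from 72° in the starting form to about 90° at the top of the barrier and to 98° in the final form. In the final form C4-H1 stands at 1.19 Å. The drawing omits it, but at the end H1 and C4 are still held by Rh1, an agostic contact. The saddle-point length of C4-H1 is left out, as the method fixes it less well.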